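Start with what is drawn. The diene `N#C[C:4]1=[CH:8][CH:7]=[CH:3]C1` is a five-membered ring whose diene ends are C4 and C3. C4 carries the cyano group, C3 carries only a hydrogen, and a methylene group links the two. The partner `FC(F)(F)[CH:5]=[O:2]` is an aldehyde: C5 is double-bonded to O2 and bears the trifluoromethyl group.

The carbonyl group adds across the diene ends, and the reacting atoms form a ring of six atoms at each transition state. There are two ways to line the pieces up. In the two ortho paths the new bonds are C4-C5 and C3-O2, which puts the trifluoromethyl-bearing carbon next to the carbon with the cyano group, as in `N#C[C@:4]12[CH:8]=[CH:7][C@H:3](C1)[O:2][C@H:5]2C(F)(F)F`. In the two meta paths the new bonds are C3-C5 and C4-O2, which puts the oxygen on the cyano-bearing carbon, as in `N#C[C@]12C=C[C@H](C1)[C@H](C(F)(F)F)O2`. Each line-up comes in an endo and an exo version, giving four paths from the same two molecules.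

From the structures alone, the forecaster reasoned that the cyano group would pull electron density away from C4 and leave C3 as the nucleophilic end of the diene, which is a mistake, since a conjugated cyano group makes the far end, C3, the electrophilic one. It reasoned that C5 should be the electrophilic end of the aldehyde and O2 the nucleophilic one. On that mistaken view of the diene, the meta paths would pair the ends that suit each other, whereas the ortho paths would push two electron-hungry carbons against one another. The forecaster expected that both meta paths would have smaller barriers than both ortho paths. For endo against exo, the forecaster argued that the trifluoromethyl group would offer nothing helpful in the endo arrangement and should find more room in the exo one. It expected exo below endo within each pair, with the regiochemical gap expected to be the wider of the two.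

On conventions, what follows is electronic energy at ωB97M-V/def2-TZVP on geometries from B3LYP-D3(BJ)/def2-SVP in the gas phase wherever nothing else is named, with each barrier counted from the separated molecules. Now the ranking: the blind forecast that the barriers would rise in the order the exo meta path, the endo meta path, the exo ortho path and the endo ortho path does not hold: in rising order of the barrier in electronic energy above the separated molecules at ωB97M-V/def2-TZVP//B3LYP-D3(BJ)/def2-SVP in the gas phase: the endo ortho path, 14.7 kcal/mol, and the endo meta path, 15.6 kcal/mol, about the same; the exo meta path, 17.6 kcal/mol, and the exo ortho path, 18.0 kcal/mol, about the same.

For the pair of endo paths, the barrier in electronic energy above the separated molecules at ωB97M-V/def2-TZVP//B3LYP-D3(BJ)/def2-SVP in the gas phase of the endo meta path and that of the endo ortho path lie 0.9 kcal/mol apart, which counts as about the same. Against the exo version of the same line-up, the barrier in electronic energy above the separated molecules at ωB97M-V/def2-TZVP//B3LYP-D3(BJ)/def2-SVP in the gas phase of the exo ortho path lies 3.3 kcal/mol above that of the endo ortho path. The reaction energies come next: in rising order of the reaction energy in electronic energy between the separate, relaxed molecules of the two sides at ωB97M-V/def2-TZVP//B3LYP-D3(BJ)/def2-SVP in the gas phase: the exo ortho path, -14.2 kcal/mol, and the endo ortho path, -14.1 kcal/mol, and the exo meta path, -14.0 kcal/mol, and the endo meta path, -13.3 kcal/mol, about the same.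

What sets the transition states apart shows in the forming bonds; bond orders are Wiberg bond orders in the IAO basis, at B3LYP-D3(BJ)/def2-SVP. On the ortho side, C4-C5 has made 51% of its change in bond order at the transition state of the endo ortho path, and C3-O2 has made 40% of its change in bond order. On the meta side, C3-C5 has made 56% of its change in bond order at the transition state of the endo meta path, and C4-O2 has made 31% of its change in bond order. As to the sequence there, at the transition state of the endo meta path, C3-C5 is further along than C4-O2, and at the transition state of the exo meta path, C3-C5 is further along than C4-O2. One figure describes how evenly the two bonds close: in rising order of the synchronicity at the transition state: the endo meta path, 0.71, and the exo meta path, 0.71, about the same; the endo ortho path, 0.87, and the exo ortho path, 0.90, about the same. In position along the path, the transition state is central in all four paths. As for a choice between products, the endo ortho path and the endo meta path lie too close to name a winner.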